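`CC[N+:2](=[CH2:8])[O-:6].CCOC[C:7]#[CH:4]>>CCOC[C:7]1=[CH:4][CH2:8][N:2](CC)[O:6]1`

`CC[N+:2](=[CH2:8])[O-:6].FC[C:7]#[CH:4]>>CC[N:2]1[CH2:8][CH:4]=[C:7](CF)[O:6]1`

Each of the two reactions drawn here, read from left to right, is a 1,3-dipolar cycloaddition of a nitrone to an alkyne.

What stays the same in both reactions is the nitrone: N2 carries an ethyl group, a single bond to O6 and a double bond to the methylene carbon C8, with a formal plus on N2 and a formal minus on O6. The alkyne has the same core in both as well: a triple bond C4-C7, with a hydrogen on the end carbon C4 and a substituted methylene carbon on C7. Two bonds form and no atom is lost: C8-C4 joins the nitrone's carbon to the alkyne's end carbon, and O6-C7 joins the nitrone's oxygen to the alkyne's inner carbon. C8-N2 drops to a single bond, and C4-C7 is a double bond in the product. The one change is on that substituted methylene carbon: the ethoxy member has an ethoxy group there, the fluoro member a fluorine. That carbon is bonded directly to C7, an atom that gains a bond, so the changed group stands one carbon away from the reacting atoms. Each product is a neutral five-membered ring of O6, N2, C8, C4 and C7, with the ethyl group on N2 and the side chain, ethoxymethyl or fluoromethyl, on C7.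

The energies in both media rest on the geometries optimised in the gas phase; both members' barriers are counted from the separated molecules; at 1.0 kcal/mol or less a gap counts as too close to call; the numbers compared are electronic energies at B3LYP-D3(BJ)/def2-SVP.

The barriers in the gas phase are 7.0 kcal/mol for the ethoxy member and 5.3 kcal/mol for the fluoro member, a gap of 1.7 kcal/mol with the fluoro member as the lower.

The ethoxy member comes to a barrier of 10.4 kcal/mol in a conductor-like polarizable continuum model of acetonitrile, the fluoro member to one of 8.7 kcal/mol: the two lie 1.7 kcal/mol apart, and the fluoro member has the lower barrier.

Going from the gas phase to the conductor-like model of acetonitrile, the barrier of the ethoxy member moves by +3.4 kcal/mol, that of the fluoro member by +3.4 kcal/mol: taken as the fluoro member's barrier less the ethoxy member's, the gap is -1.7 kcal/mol before the change and after, no move to the tenth.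

Among 266 counted pairs that 274 reactions of the class form, barriers move by 4.0 kcal/mol in the median, gaps by 0.4 kcal/mol, each taken without its sign; in eight of ten pairs the gap moves by 0.8 kcal/mol at most; of the 183 pairs whose gap is called in the gas phase, the order is kept in the conductor-like model of acetonitrile by 162, turned round by 1 and too close to call for 20; this pair is among those counted.

Turning to a further pair of the class, the gap in the gas phase carries over to the conductor-like model of acetonitrile as it is, within 0.8 kcal/mol in eight cases of ten; a barrier by itself moves by 4.0 kcal/mol in the median, at least twice as far as a gap (0.4 kcal/mol); these numbers are on the change of medium alone, not on how true the continuum model is.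

For this pair the gap's move is 0.0 kcal/mol: within the 0.8 kcal/mol of eight in ten; the pair's order holds: the fluoro member has the lower barrier in the gas phase and in the conductor-like model of acetonitrile.

How often such an estimate holds was counted on some computed cases of the class; for further cases it may hold less often.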